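You have a ring carbon with an open valence and a double bond within reach: how high is the barrier to joining them? Here is the step as drawn: `n1[nH]c(=O)c2ccccc2c1CC(=O)N(C[CH:3]=[CH2:1])c1c(ccc([c:9]1)C(=O)N1CCCCCC1)OC>>O=C(N1C[C@H:3]([CH2:1])[c:9]2c1c(OC)ccc2C(=O)N1CCCCCC1)Cc1n[nH]c(=O)c2ccccc21`. Look at the left side. C9 is the ring carbon with the open valence. One of its neighbours bears the amide carbonyl, and the other bears a nitrogen. The amide nitrogen sits in a seven-membered ring. The methoxy group stands on the other neighbour of the nitrogen-bearing carbon. That nitrogen carries an acyl group and an allyl group, whose inner carbon is C3 and whose terminal methylene is C1.

Read left to right, the step is a five-membered ring closure by an aryl radical on an allyl group. Which bonds change? C3-C9 forms, and C1-C3 becomes single. In the product, the open valence stands on C1.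

So what does the saddle point look like? How far apart are C3 and C9 there, and how much has C1-C3 stretched? The calculation gives C3-C9 measuring 2.30 Å in the transition state, with C1-C3 at 1.35 Å at the saddle point. Set that beside the two neighbouring pictures. The reactant shows C1-C3 of length 1.32 Å in the path's first minimum. The product shows C1-C3 of length 1.48 Å in the path's last minimum, along with a C3-C9 distance of 1.52 Å at the end of the path.

For the energies below, the measure is gas-phase free energy (Grimme's treatment of low modes, 298 K, 1 atm), from the path's first minimum. Both energies and geometries were obtained with OrbMol v2, which is a neural network potential. So how high is the climb? This closure has a barrier of 4.3 kcal/mol. And where does the step come out? It comes with a reaction energy of -30.1 kcal/mol, between the minima at either end. The barrier is that of a single initial conformer. The potential imitates ωB97M-V in def2-TZVPD.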